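The bonds to be made and broken are named by the atom labels of the drawn reaction, `CC(=O)[C:3]#[N+:8][N-:7]C.COC(=O)[C:2]#[N:5]>>COC(=O)[c:2]1[n:7](C)[n:8][c:3](C(C)=O)[n:5]1`. The step drawn here, read from left to right, is a 1,3-dipolar cycloaddition of a nitrile imine to a nitrile. The nitrile imine `C[N-:7][N+:8]#[C:3]C(C)=O` is an open chain of three heavy atoms in its reacting part, plus its substituents: N7 carries a methyl group and the formal negative charge, N8 carries the formal positive charge and links N7 to C3, and C3 bears an acetyl group. The nitrile `COC(=O)[C:2]#[N:5]` has its carbon C2 attached to a methyl ester group, and N5 is its terminal atom. On the product side two new bonds stand, C3-N5 and N7-C2, and no atom leaves either partner. What is gone is a triple bond in each partner: C3-N8 is drawn triple in the nitrile imine and appears as a ring bond in the product, and N5-C2 is drawn triple in the nitrile and likewise appears as a ring bond there. The product `COC(=O)[c:2]1[n:5][c:3](C(C)=O)[n:8][n:7]1C` is a triazole with no formal charges, a five-membered ring that runs C2, N7, N8, C3, N5. Both levels are run on one set of geometries, from B3LYP-D3(BJ)/def2-SVP; reaction energies are differences between the separate, relaxed molecules of the two sides; the comparison is of electronic energies in the gas phase. This step's reaction energy is -89.9 kcal/mol at B3LYP-D3(BJ)/def2-SVP and -80.5 kcal/mol at B3LYP-D3(BJ)/def2-TZVP; the shift is +9.4 kcal/mol. Among the 63 steps counted for this class, the shift has a median of +9.2 kcal/mol, eight of ten from +8.1 kcal/mol to +10.5 kcal/mol; this step is among those counted and lies inside that span. For a further step in this class, its reaction energy at B3LYP-D3(BJ)/def2-SVP plus 9.2 kcal/mol stands for the one at B3LYP-D3(BJ)/def2-TZVP, give or take 1.3 kcal/mol (how far the span above reaches from its median); the margin tells how well the one level can stand in for the other in this class, not how accurate either is. Worked on this step, -89.9 kcal/mol plus 9.2 kcal/mol makes -80.7 kcal/mol; at B3LYP-D3(BJ)/def2-TZVP the calculation gives -80.5 kcal/mol; 0.2 kcal/mol apart, inside the margin.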